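`Clc1ccc([C:6]2=[CH:2][C@H:7]3O[C@@H:8]2[CH:1]=[CH:3]3)cc1`

The bonds to watch are C7-C3 and C8-C1, and here they stand in the reaction: `Clc1ccc([C:6]2=[CH:2][C@H:7]3O[C@@H:8]2[CH:1]=[CH:3]3)cc1>>Clc1ccc(-[c:6]2[cH:2][cH:7]o[cH:8]2)cc1.[CH:3]#[CH:1]`. The step drawn here, read from left to right, is a retro-Diels-Alder loss of an alkyne from a 7-oxanorbornadiene to a furan. What do you have on the left? One molecule, a bicycle: a six-membered carbon ring spanned by an oxygen bridge, with two carbon-carbon double bonds in it. And on the right? Two molecules: a furan and the alkyne, which here is plain acetylene. Which bonds are gone on the product side? C7-C3 breaks, and C8-C1 breaks in the same step. Is any bond new between atoms that were apart on the left? None is: every bond on the product side joins atoms that were already joined in the bicycle. What has changed between those atoms? C1-C3, drawn double on the left, is drawn triple on the right. Now write the furan with alternating double bonds, and you can read off the rest: C7-C2 gains double-bond character, C6-C8 gains double-bond character, and C2-C6 drops to a single bond. What do the atoms involved carry? C6 bears a para-chlorophenyl group on both sides of the arrow, and C2, C7, C8, C1 and C3 bear one hydrogen each. Throughout this class one molecule becomes two; the geometries, the harmonic frequencies and the energies all come from one level, B3LYP-D3(BJ)/def2-SVP in the gas phase; both reaction energies are taken between the separate, relaxed molecules of the two sides, the reactant side's energy being taken off the product side's; each species counts as an ideal gas at 1 atm, 298.15 K. The electronic reaction energy of this step, 15.3 kcal/mol, becomes 0.2 kcal/mol in free energy: the correction amounts to -15.1 kcal/mol. One molecule ends as two, so vibration has turned into free motion: the entropy term alone comes to -12.5 kcal/mol; the rest of the correction, -2.6 kcal/mol, is zero-point energy and thermal enthalpy. Whatever the class, over 8,144 computed steps in which one molecule becomes two, the largest with 24 non-hydrogen atoms, the corrections have their median at -15.1 kcal/mol; -17.1 kcal/mol to -13.3 kcal/mol holds four in five; for a step whose class is not counted, that gives: electronic reaction energy less 15.1 kcal/mol, margin 2.0 kcal/mol. The margin is too narrow for some kinds of splitting, though, which take off about 18 kcal/mol. Counting this class alone, 242 steps give a median correction of -15.6 kcal/mol, four in five between -17.3 kcal/mol and -14.8 kcal/mol; the step told here stands inside that range. For a further step of the class: take 15.6 kcal/mol off its electronic reaction energy to obtain the one in free energy; margin 1.7 kcal/mol (how far that range reaches from its median); the two margins come from how far the corrections scatter; the error of the level itself is in neither. On this step the rule by the count of molecules gives 0.2 kcal/mol, which is the computed value to the tenth. The class's rule yields 15.3 kcal/mol less 15.6 kcal/mol, that is -0.3 kcal/mol, and leaves 0.5 kcal/mol to the computed 0.2 kcal/mol: inside the class's margin of 1.7 kcal/mol; the nearer estimate is the coarser one.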